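Here is the drawing: `c1cc2c(nc1)[nH]c(c2)C[C@H]1NCC[CH2:5]1.c1cccc2C([N:7](C(=O)c12)[O:2])=O>>C1N[C@H](Cc2[nH]c3c(c2)cccn3)[CH:5]C1.[N:7]1(C(c2ccccc2C1=O)=O)[OH:2]`. I read the groups around the reacting atoms. C5 is a ring methylene and carries H5. The saturated ring has five atoms, and one of them is an amine nitrogen. One ring neighbour of C5 is a plain methylene. The other is the ring carbon that bears the amine nitrogen. That carbon also bears a methylene link to a fused two-ring unit with two nitrogens. On the other partner, O2 is the radical oxygen and sits on N7. N7 stands between two carbonyl groups. That imide ring is fused to a benzene ring.

Which bonds must change? C5-H5 breaks. H5-O2 forms.

The reaction is a hydrogen atom transfer to the phthalimide N-oxyl radical.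

What would one expect from the structures alone? The forecaster reasoned that C5 would be beta to the nitrogen and that the lone pair could give the new radical no direct help. It expected an ordinary secondary alkyl radical. It reasoned that the carbon-hydrogen bond lost should be appreciably stronger than the oxygen-hydrogen bond gained. The forecaster expected the step to be uphill. It thought the partners should lose part of their mutual binding at the saddle point. The forecaster concluded that these costs and an oxyl radical's intrinsic barrier should make up the climb. It pictured a product-like transition state. It expected C5-H5 to be clearly stretched and H5-O2 to stay longer than a finished bond.

Now I commit to the geometry. In the reactant I have C5-H5 at 1.09 Å at the start of the path. In the product I have H5-O2 at 0.98 Å at the product end of the path. The saddle point shows 1.23 Å for H5-O2 and 1.32 Å for C5-H5 in the transition state.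

The guess of 1.19 Å for H5-O2 ended up 0.04 Å too short.

On the breaking side, the guess of 1.33 Å for C5-H5 turned out 0.01 Å too long.

I check one more bond, N7-O2, in all three pictures: N7-O2 at 1.25 Å at the reactant end of the path, N7-O2 at 1.33 Å in the transition structure and N7-O2 at 1.36 Å at the end of the path.

Now the energies: the measure is gas-phase electronic energy, from the complex of the two partners.

Behind both energies and geometries stands a neural network potential named OrbMol v2. The potential aims to copy ωB97M-V with def2-TZVPD. Electronic energies were corrected by a small network trained on like steps at the potential's target DFT level.

How high is the climb? The computed step has a barrier that comes to 26.3 kcal/mol. One conformer and arrangement of the partners was followed, and a lower one is not ruled out.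

The blind forecast of 18.0 kcal/mol for the barrier proved 8.3 kcal/mol too low.

And where does the step finish? The calculation assigns it an energy of reaction of 16.7 kcal/mol between the minima at either end, where the products remain together as one complex. Zero-point energy is left out of the electronic energies, while a hydrogen moves in this step. Not drawn is a hydrogen bond at all three points, from a hydrogen on nitrogen that stays on its atom to a carbonyl oxygen (two bonds from N7).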